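`C=CC[N+:9](=[CH2:3])[O-:2].c1csc([C:4]#[CH:8])c1`

Look at the ring of atoms in which the bonds change: C3, N9, O2, C4 and C8. At the saddle point these reacting atoms form a ring of five atoms. Where do they come from? Three of them, C3, N9 and O2, belong to `C=CC[N+:9](=[CH2:3])[O-:2]`, where N9 carries an allyl group and a formal positive charge, O2 a formal negative charge, and C3 is a methylene end. The other two, C4 and C8, are the alkyne carbons of `c1csc([C:4]#[CH:8])c1`; C4 bears the thiophene ring and C8 bears a hydrogen. What must happen to reach `C=CC[N:9]1[CH2:3][CH:8]=[C:4](c2cccs2)[O:2]1`? C3-C8 forms and O2-C4 forms. C3-N9 drops to a single bond, and the triple bond C8-C4 is drawn as a double bond in the product.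

Now you need energies, and with them a convention: what follows is electronic energy at B3LYP-D3(BJ)/def2-SVP in the gas phase wherever nothing else is named, with each barrier counted from the separated molecules. The saddle point and the minima on both sides were optimised at that level, and every other level here is a single point on those geometries. How much does the barrier of this step differ when you name another level? Which way does each change go?

Take the shifts one level after another. Begin with the dispersion term itself: at B3LYP-D3(BJ)/def2-SVP, in electronic energy, the D3(BJ) dispersion term lowers the barrier, counted from the separated molecules, by 7.8 kcal/mol. Next, keep the basis set and change the functional: going from B3LYP-D3(BJ)/def2-SVP to PBE0-D3(BJ)/def2-SVP//B3LYP-D3(BJ)/def2-SVP, in electronic energy in the gas phase, lowers the barrier, counted from the separated molecules, by 1.1 kcal/mol. Then comes a third functional with its own basis set: going from B3LYP-D3(BJ)/def2-SVP to M06-2X/6-31G(d)//B3LYP-D3(BJ)/def2-SVP, in electronic energy in the gas phase, raises the barrier, counted from the separated molecules, by 3.8 kcal/mol. What of the same functional with the other basis set? Here going from B3LYP-D3(BJ)/def2-SVP to M06-2X/6-311+G(d,p)//B3LYP-D3(BJ)/def2-SVP, in electronic energy in the gas phase, raises the barrier, counted from the separated molecules, by 6.2 kcal/mol. And for the last level, going from B3LYP-D3(BJ)/def2-SVP to ωB97X-D/6-311+G(d,p)//B3LYP-D3(BJ)/def2-SVP, in electronic energy in the gas phase, raises the barrier, counted from the separated molecules, by 6.6 kcal/mol.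

With the shifts in your notes, you can write down the barriers themselves: on the geometries optimised at B3LYP-D3(BJ)/def2-SVP, the saddle point's and those of the minima on both sides, the barrier in electronic energy above the separated molecules in the gas phase comes to 6.6 kcal/mol at B3LYP-D3(BJ)/def2-SVP, 14.4 kcal/mol at B3LYP/def2-SVP, 12.9 kcal/mol at M06-2X/6-311+G(d,p), 10.4 kcal/mol at M06-2X/6-31G(d), 5.5 kcal/mol at PBE0-D3(BJ)/def2-SVP and 13.2 kcal/mol at ωB97X-D/6-311+G(d,p).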